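What sits next to the atoms that react in `[CH2:7]=[CH:8][O-:1].CO/[CH:4]=[CH:5]/[CH:3]=[O:9]>>CO[C@@H:4]([CH2:7][CH:8]=[O:1])/[CH:5]=[CH:3]/[O-:9]`? On the left, C7 is an unsubstituted methylene end bonded to C8, and C8 carries O1 with the negative charge. The other molecule has a methoxy group and a hydrogen on C4, the carbon under attack. C4 is double-bonded to C5, and C5 is bonded to C3, the aldehyde carbon that carries O9.

What must change? One bond forms, C7-C4, and none breaks. C4-C5 drops to a single bond and C5-C3 rises to a double bond. C3-O9 drops to a single bond, which leaves the negative charge on O9 as drawn. In the other partner, C7-C8 drops to a single bond and C8-O1 rises to a double bond, so C8 becomes an aldehyde carbon. As drawn, from left to right, this step is a Michael addition of an enolate or phenolate through carbon.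

What should such a step cost, judged from the structures alone? The forecaster reasoned that C7 should be reactive as the unsubstituted end of the enolate. It reasoned that the methoxy group should push electron density into the conjugated system and make C4 less electrophilic. It expected the attack to give up the conjugation that stabilized the acceptor. The forecaster concluded that the barrier should stand above that of a plain enal. The forecaster assumed that the charge would stay about as delocalized on both sides. It expected the new sigma bond to outweigh the lost pi bond and the lost conjugation, and that the step would run downhill.

Before any number can be trusted, what has to be fixed? The kind of energy, the level, the medium and the zero all have to be named. Unless something else is named, an energy here is an electronic energy at ωB97M-V/def2-TZVP on geometries from B3LYP-D3(BJ)/ma-def2-SVP (with p functions on hydrogen) in a conductor-like polarizable continuum model of dimethyl sulfoxide, and a barrier is counted from the separated molecules; the geometries were optimised in that medium too.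

How high does the saddle point stand, and how does the answer depend on the level? On the geometries optimised at B3LYP-D3(BJ)/ma-def2-SVP (with p functions on hydrogen), the saddle point's and those of the minima on both sides, the barrier in electronic energy above the separated molecules in a conductor-like polarizable continuum model of dimethyl sulfoxide comes to 5.2 kcal/mol at B3LYP-D3(BJ)/ma-def2-SVP (with p functions on hydrogen), 6.1 kcal/mol at B3LYP-D3(BJ)/def2-TZVP, 9.6 kcal/mol at ωB97X-D/def2-TZVP and 9.6 kcal/mol at ωB97M-V/def2-TZVP. For the barrier, the blind forecast of 12.0 kcal/mol for the barrier in electronic energy above the separated molecules at ωB97M-V/def2-TZVP//B3LYP-D3(BJ)/ma-def2-SVP (with p functions on hydrogen) in a conductor-like polarizable continuum model of dimethyl sulfoxide was 2.4 kcal/mol too high.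

Does the medium touch the barrier as well? Going from the gas phase to a conductor-like polarizable continuum model of dichloromethane at B3LYP-D3(BJ)/ma-def2-SVP (with p functions on hydrogen), both on the geometries optimised in a conductor-like polarizable continuum model of dimethyl sulfoxide, in electronic energy, raises the barrier, counted from the separated molecules, by 16.1 kcal/mol. Next comes the medium of the geometries: going from the gas phase to a conductor-like polarizable continuum model of dimethyl sulfoxide at B3LYP-D3(BJ)/ma-def2-SVP (with p functions on hydrogen), both on the geometries optimised in a conductor-like polarizable continuum model of dimethyl sulfoxide, in electronic energy, raises the barrier, counted from the separated molecules, by 17.8 kcal/mol. For the third medium, going from the gas phase to a conductor-like polarizable continuum model of water at B3LYP-D3(BJ)/ma-def2-SVP (with p functions on hydrogen), both on the geometries optimised in a conductor-like polarizable continuum model of dimethyl sulfoxide, in electronic energy, raises the barrier, counted from the separated molecules, by 18.0 kcal/mol.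

Where does the step lead, once the new bond stands? The path ends with a reaction energy in electronic energy between the minima at the two ends of the path at ωB97M-V/def2-TZVP//B3LYP-D3(BJ)/ma-def2-SVP (with p functions on hydrogen) in a conductor-like polarizable continuum model of dimethyl sulfoxide that comes to -9.7 kcal/mol. The step also shows a reaction energy in electronic energy between the minima at the two ends of the path at B3LYP-D3(BJ)/ma-def2-SVP (with p functions on hydrogen) in a conductor-like polarizable continuum model of dimethyl sulfoxide that comes to -7.7 kcal/mol. The calculation adds a reaction energy in electronic energy between the separate, relaxed molecules of the two sides at ωB97M-V/def2-TZVP//B3LYP-D3(BJ)/ma-def2-SVP (with p functions on hydrogen) in a conductor-like polarizable continuum model of dimethyl sulfoxide that comes to -17.4 kcal/mol. The blind forecast of -8.0 kcal/mol for the reaction energy in electronic energy between the separate, relaxed molecules of the two sides at ωB97M-V/def2-TZVP//B3LYP-D3(BJ)/ma-def2-SVP (with p functions on hydrogen) in a conductor-like polarizable continuum model of dimethyl sulfoxide was 9.4 kcal/mol too high.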